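In `C[C:9](C)=[C:4](C)[CH3:2].[NH:3]=[CH2:8]>>C[C:9](C)([CH2:8][NH2:3])[C:4](C)=[CH2:2]`, the bonds to be made are C9-C8 and N3-H2, and the bond to be broken is C2-H2. This step is classed by the bonds that change in it: a carbon-carbon bond forms, a hydrogen-nitrogen bond forms, a carbon-hydrogen bond breaks, a carbon-carbon single bond becomes a double bond, a carbon-carbon double bond becomes a single bond and a carbon-nitrogen double bond becomes a single bond; the other members are steps that start from two molecules, taken from a public data set and computed anew, that share this pattern. The sorting looks at the changing bonds and at which of them share an atom, at nothing beyond in the molecules; the members hold up to 10 non-hydrogen atoms.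

The alkene `C[C:9](C)=[C:4](C)[CH3:2]` carries four methyl groups on its C9-C4 double bond and no other substituent. Two of them stand on C9. The other two stand on C4, and one of these is the methyl group whose carbon is C2, which bears H2. The other molecule, `[CH2:8]=[NH:3]`, is methanimine: its C8-N3 double bond joins a methylene carbon, C8, to a nitrogen, N3, that bears one hydrogen. The new C9-C8 bond joins the imine carbon to an alkene carbon, and the new N3-H2 bond places on the nitrogen the hydrogen taken from C2. C9-C4 drops to a single bond, C4-C2 rises to a double bond, and C8-N3 drops to a single bond. At the saddle point the reacting atoms form a ring of six atoms: C9, C4, C2, H2, N3 and C8. The product `[CH2:2]=[C:4](C)[C:9](C)(C)[CH2:8][NH2:3]` is a primary amine with a terminal alkene: C2 is now a methylene carbon, C9 bears four carbons (its two methyl groups, C4 and C8), and N3 bears C8 and two hydrogens.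

The two barriers told here count from the separated molecules; in this class two molecules meet at the saddle point; all at B3LYP-D3(BJ)/def2-SVP, geometries and harmonic frequencies too, as ideal gases at 298.15 K and 1 atm each. From electronic to Gibbs free energy a barrier adds three changes: zero-point energy, thermal enthalpy, and entropy times minus the temperature. In electronic energy the barrier is 19.5 kcal/mol, in free energy 31.5 kcal/mol: this step's correction comes to +12.0 kcal/mol. Taken alone the entropy term amounts to +13.7 kcal/mol; joining two freely moving molecules into one unit at the saddle point trades translation and rotation for vibration. 34 of this class's steps give a median correction of +11.7 kcal/mol; their middle four fifths span +10.7 kcal/mol to +12.2 kcal/mol; the step told here lies inside that range. To estimate a further step of this class, add 11.7 kcal/mol to its electronic barrier and expect to be within 1.0 kcal/mol, as for at least four in five counted steps. 19.5 kcal/mol plus 11.7 kcal/mol makes 31.2 kcal/mol; computed: 31.5 kcal/mol; the gap, 0.3 kcal/mol, lies inside the margin. B3LYP-D3(BJ)/def2-SVP puts this step's electronic barrier too low: on the same geometries ωB97M-V/def2-TZVP gives 26.7 kcal/mol.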